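`COC(=O)[C:4]1=[C:5](Cl)[C:9](=O)[C:6](=[O:2])[O:7]1`

The bonds to look at are O7-C6 and C6-C9: both have to break in `COC(=O)[C:4]1=[C:5](Cl)[C:9](=O)[C:6](=[O:2])[O:7]1>>COC(=O)[C:4]([C:5](Cl)=[C:9]=O)=[O:7].[C-:6]#[O+:2]`. The reactant is a five-membered ring with one oxygen in it, two neighbouring carbonyl groups, and a ring double bond that carries a chlorine at one end and an ester group at the other. C6 is bonded to O7 and to C9, so losing those two bonds sets C6 free with O2 still attached. The step drawn here, read from left to right, is a loss of carbon monoxide from a furan-2,3-dione to an alpha-oxoketene. The atoms left behind have to reorganise: O7-C4 rises to a double bond, C9-C5 rises to a double bond, C5-C4 drops to a single bond, and C6-O2 ends up as the triple bond of carbon monoxide.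

For anyone planning around this step, the questions are plain. How high is the climb to the saddle point? From where is that height counted? What happens to the figure with another method, and what does the medium do to it?

What follows is electronic energy at ωB97M-V/def2-TZVP on geometries from B3LYP-D3(BJ)/def2-SVP in the gas phase wherever nothing else is named, with each barrier counted from the reactant at its lowest located minimum. Counted that way, the calculation finds a 29.6 kcal/mol barrier in electronic energy above the reactant at its lowest located minimum at ωB97M-V/def2-TZVP//B3LYP-D3(BJ)/def2-SVP in the gas phase.

Only one molecule goes in, yet the count can start at two places. One is the zero already named. The other is the minimum at the reactant end of the path, and from there the same saddle point carries a 29.2 kcal/mol barrier in electronic energy above the minimum at the reactant end of the path at ωB97M-V/def2-TZVP//B3LYP-D3(BJ)/def2-SVP in the gas phase.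

Now for the method. Keeping the structures of the saddle point and of the minima on both sides as B3LYP-D3(BJ)/def2-SVP gave them, the barrier in electronic energy above the reactant at its lowest located minimum in the gas phase is 30.5 kcal/mol at B3LYP-D3(BJ)/def2-SVP, 29.6 kcal/mol at B3LYP-D3(BJ)/6-31G(d), 31.1 kcal/mol at M06-2X/def2-TZVP, 35.4 kcal/mol at ωB97X-D/def2-SVP and 29.6 kcal/mol at ωB97M-V/def2-TZVP. The method that produced the geometries serves as the yardstick for three comparisons, taken one at a time. Set against B3LYP-D3(BJ)/def2-SVP, B3LYP-D3(BJ)/6-31G(d)//B3LYP-D3(BJ)/def2-SVP moves the barrier, counted from the reactant at its lowest located minimum, by 0.8 kcal/mol, which counts as about the same, both in electronic energy in the gas phase. Next, set against B3LYP-D3(BJ)/def2-SVP, M06-2X/def2-TZVP//B3LYP-D3(BJ)/def2-SVP moves the barrier, counted from the reactant at its lowest located minimum, by 0.7 kcal/mol, which counts as about the same, both in electronic energy in the gas phase. Last of the three, set against B3LYP-D3(BJ)/def2-SVP, ωB97X-D/def2-SVP//B3LYP-D3(BJ)/def2-SVP raises the barrier, counted from the reactant at its lowest located minimum, by 4.9 kcal/mol, both in electronic energy in the gas phase.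

The medium comes at the end, with two continuum models for each of two solvents. Going from the gas phase to a conductor-like polarizable continuum model of toluene at B3LYP-D3(BJ)/def2-SVP, in electronic energy, raises the barrier, counted from the reactant at its lowest located minimum, by 1.5 kcal/mol. With the other model of that solvent, going from the gas phase to the SMD (solvation model based on density) continuum model of toluene at B3LYP-D3(BJ)/def2-SVP, in electronic energy, raises the barrier, counted from the reactant at its lowest located minimum, by 1.9 kcal/mol. Turning to the second solvent, going from the gas phase to a conductor-like polarizable continuum model of acetonitrile at B3LYP-D3(BJ)/def2-SVP, in electronic energy, raises the barrier, counted from the reactant at its lowest located minimum, by 2.6 kcal/mol. With its other model, going from the gas phase to the SMD (solvation model based on density) continuum model of acetonitrile at B3LYP-D3(BJ)/def2-SVP, in electronic energy, raises the barrier, counted from the reactant at its lowest located minimum, by 3.5 kcal/mol.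

Where does the step lead? The path ends at carbon monoxide and the open-chain ketene `COC(=O)C(=O)C(Cl)=C=O`. This step shows a reaction energy in electronic energy between the minima at the two ends of the path at B3LYP-D3(BJ)/def2-SVP in the gas phase that comes to 22.3 kcal/mol. It also shows a reaction energy in electronic energy between the minima at the two ends of the path at ωB97M-V/def2-TZVP//B3LYP-D3(BJ)/def2-SVP in the gas phase that comes to 15.7 kcal/mol.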